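Notes to self on this step, so I can rebuild it later. The forecaster could see the two structures, the bonds that change, the level and the medium. No number of the calculation was in front of it.

The step as drawn: `COC(=O)[C:2](C)=[N+:4]=[N-:9].C[C:6]#[C:7]C(F)(F)F>>COC(=O)[C@:2]1(C)[N:4]=[N:9][C:6](C)=[C:7]1C(F)(F)F`. The step drawn here, read from left to right, is a 1,3-dipolar cycloaddition of a diazo compound to an alkyne. Partner A is `COC(=O)[C:2](C)=[N+:4]=[N-:9]`, which bears C2, N4 and N9, and partner B is `C[C:6]#[C:7]C(F)(F)F`, which bears C6 and C7.

Reading the drawing, C2 carries the ester group and a methyl group, and it is joined to N4, with N9 at the end of the chain. C6 carries a methyl group and C7 carries the trifluoromethyl group, with C7-C6 drawn as a triple bond. Two bonds form, C2-C7 and N9-C6. C2-N4 drops to a single bond, and C7-C6 drops to a double bond. The product is a five-membered ring holding C2, N4, N9, C6 and C7.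

The forecaster judged the groups on both partners to be electron-withdrawing and expected a poor frontier-orbital match. It expected the ester group to temper the nucleophilicity of the dipole further. The forecaster concluded that the barrier would be higher than for a well-matched pair of partners. The forecaster pictured C2 as the nucleophilic end of the dipole and C7 as the electrophilic end of the alkyne. It expected C2-C7 to be the shorter bond at the transition state and N9-C6 to be noticeably longer. The forecaster argued that a strongly exothermic closure of the ring should reach the transition state with both forming bonds still long. It concluded that the transition state would be early.

Now the calculation, geometry to begin with. The optimised structure has a single imaginary frequency of 408i cm-1, and along the path the bonds change in one stage. At that saddle point it shows a C2-C7 distance of 2.29 Å at the transition state. The forecast of 2.22 Å for C2-C7 came out 0.07 Å too short, which counts as a hit. For the bond on N9, the structure has an N9-C6 distance of 2.23 Å. The forecast of 2.52 Å for N9-C6 came out 0.29 Å too long. The closed ring has a C2-C7 distance of 1.50 Å at the product end of the path and an N9-C6 distance of 1.44 Å.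

Next a different measure. By bond order is meant the Wiberg bond order in the IAO basis, by charge the IAO charge, at B3LYP-D3(BJ)/def2-SVP. The bond order of C2-C7 at the transition state, 0.28, and that of N9-C6, 0.28, are about the same. Of the bonds already in place, the saddle point shows C2-N4 with a bond order of 1.26 at the transition state, C7-C6 with a bond order of 2.44 and N4-N9 with a bond order of 2.29. Measured against the whole path, C2-C7 stands at 28% of its change in bond order, and N9-C6 stands at 26% of its change in bond order. On average the two forming bonds stand at 27% of their change in bond order. The same structure has a synchronicity of 0.96 at the transition state. In the motion of the saddle point itself, C2-C7 makes up 50% of the stretching of the two forming bonds in the imaginary mode, and N9-C6 makes up 50% of the stretching of the two forming bonds in the imaginary mode. On the position of the saddle point along the path, the blind forecast that the transition state would be early holds: the transition state is early.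

As for charge, partner A has given up 0.12 e of charge at the transition state, and partner B has taken up 0.12 e of charge at the transition state.

Energies now, with the conventions in place beforehand. The level is PBE0-D3(BJ)/def2-TZVP//B3LYP-D3(BJ)/def2-SVP in the gas phase, the energies are given in enthalpy and a barrier is counted from the separated molecules, unless something else is named. The drawn step as a whole comes with a -48.8 kcal/mol reaction energy between the separate, relaxed molecules of the two sides, in enthalpy at PBE0-D3(BJ)/def2-TZVP//B3LYP-D3(BJ)/def2-SVP in the gas phase. Getting each partner into its saddle-point shape has a price, and the electronic distortion energy of partner A at B3LYP-D3(BJ)/def2-SVP in the gas phase, 18.0 kcal/mol, is larger than that of partner B, 12.9 kcal/mol. The 18.0 kcal/mol of electronic energy to distort partner A, the 12.9 kcal/mol of electronic energy to distort partner B and the electronic interaction energy of -20.4 kcal/mol between them add up to the barrier of 10.5 kcal/mol in electronic energy above the separated molecules at B3LYP-D3(BJ)/def2-SVP in the gas phase. In the calculation the climb comes out as a barrier of 15.2 kcal/mol above the separated molecules, in enthalpy at PBE0-D3(BJ)/def2-TZVP//B3LYP-D3(BJ)/def2-SVP in the gas phase. The blind forecast of 22.5 kcal/mol for the barrier in enthalpy above the separated molecules at PBE0-D3(BJ)/def2-TZVP//B3LYP-D3(BJ)/def2-SVP in the gas phase came out 7.3 kcal/mol too high.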